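The question is how high the barrier of the step `[H]/N=[C:6](\C[C:5](=O)[NH:3]C)[C:2]#C>>[H]/N=[C:6](\C[C:5](=O)[C:2]#C)[NH:3]C` lies and what its transition state looks like.

The forecaster could see the structures, the bonds that change, the level, the medium and what was asked; it could see no number of the calculation. In the reactant, C5 is a carbonyl carbon carrying the methylamino nitrogen N3, and C6 is an imine carbon carrying the ethynyl group through C2. One methylene links C5 and C6. In the product, N3 sits on C6 and the ethynyl group sits on C5, while the carbonyl stays on C5. Two bonds form, C5-C2 and N3-C6, and two break, C6-C2 and N3-C5, so the nitrogen and the alkynyl carbon trade places. At the transition state the reacting atoms C5, C2, C6 and N3 form a ring of four atoms.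

The forecaster pictured one concerted motion through this compact array. It judged such a double transfer to be electronically demanding. The forecaster reasoned that the amide nitrogen would have to give up its delocalisation into the carbonyl to attack C6. It thought that C2 would have to slide from C6 to C5. It assumed that C5 would be losing its nitrogen during that slide. The forecaster judged that the amide stabilisation lost would roughly balance the amidine stabilisation gained. It concluded that the step would have no real driving force, and it guessed the barrier from these demands. For the geometry, the nitrogen motion was expected to lead. The forecaster reasoned that N3 would keep some donation into the carbonyl until the carbon shift caught up. It guessed a partly formed N3-C6 and a stretched but unbroken N3-C5 at the transition state. The forecaster concluded that both partial bonds would be of intermediate length and that the transition state would sit centrally between reactant and product.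

Now to the calculation. What follows is electronic energy at B3LYP-D3(BJ)/def2-SVP in the gas phase wherever nothing else is named, with each barrier counted from the minimum at the reactant end of the path. The step comes with a reaction energy of 7.2 kcal/mol in electronic energy between the minima at the two ends of the path at B3LYP-D3(BJ)/def2-SVP in the gas phase. At this level, the step is more uphill than the rough balance that the forecaster expected. For the climb to the transition state, the calculation gives a barrier of 91.4 kcal/mol in electronic energy above the minimum at the reactant end of the path at B3LYP-D3(BJ)/def2-SVP in the gas phase. The blind forecast of 58.0 kcal/mol for the barrier in electronic energy above the minimum at the reactant end of the path at B3LYP-D3(BJ)/def2-SVP in the gas phase was 33.4 kcal/mol too low.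

The transition state itself is a saddle point with a single imaginary frequency of 335i cm-1. Take the nitrogen on its way to C6. The product end of the path has N3-C6 measuring 1.37 Å at the product end of the path, and the optimised transition state has N3-C6 measuring 1.55 Å at the transition state. The forecast of 1.65 Å for N3-C6 was 0.10 Å too long, which counts as a hit. The bond that the nitrogen gives up starts with N3-C5 measuring 1.36 Å at the reactant end of the path and stands at N3-C5 measuring 1.57 Å at the transition state. The forecast of 1.90 Å for N3-C5 was 0.33 Å too long.

On the carbon side, the path starts with C6-C2 measuring 1.45 Å at the reactant end of the path and passes through C6-C2 measuring 2.02 Å at the transition state. The partner bond stands at C5-C2 measuring 2.41 Å and ends with C5-C2 measuring 1.46 Å at the product end of the path. Of the stretching of the four forming and breaking bonds in the imaginary mode, C6-C2 makes up 85%, and of the stretching of the four forming and breaking bonds in the imaginary mode, C5-C2 makes up 13%.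

Two atoms are in transit, and the charges on them are worth setting side by side. Charges and bond orders need a definition: by bond order is meant the Wiberg bond order in the IAO basis, by charge the IAO charge. For the carbon there is C2 with a charge of -0.03 e at the reactant end of the path, then C2 with a charge of -0.34 e at the transition state. For the nitrogen there is N3 with a charge of -0.32 e at the reactant end of the path, then N3 with a charge of -0.14 e at the transition state.

How far has each bond come? Among the forming bonds, the bond order of N3-C6 at the transition state, 0.80, is larger than that of C5-C2, 0.13. Among the breaking bonds, the bond order of N3-C5 at the transition state, 0.76, is larger than that of C6-C2, 0.39. Set against the two ends of the path, N3-C6 has made 67% of its change in bond order at the transition state, and C6-C2 has made 64% of its change in bond order. For the remaining two, N3-C5 has made 38% of its change in bond order, and C5-C2 has made 12% of its change in bond order. As for the sequence, along the path N3-C6 changes before C6-C2, and along the path C5-C2 lags behind C6-C2. Along the path N3-C5 and C5-C2 change together, and the path runs in one stage.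

Now the position of the transition state on the path. The four forming and breaking bonds have made 45% of their change in bond order on average at the transition state. The blind forecast that the transition state would be central holds: the transition state is central.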